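`c1ccc([N+:3](=[CH2:5])[O-:6])cc1.COC(=O)[CH:1]=[CH2:8]`

Start with the drawing. One molecule has N3 at its centre: N3 carries a phenyl ring and a formal positive charge, is double-bonded to the methylene end C5, and is singly bonded to O6, which carries the formal negative charge. That gives a chain of three atoms, C5, N3 and O6, with the phenyl ring on the middle atom. In the other molecule C1 bears the ester group, a methoxycarbonyl, plus one hydrogen, and its partner in the double bond, C8, is a methylene end with two hydrogens.

The whole change as drawn: `c1ccc([N+:3](=[CH2:5])[O-:6])cc1.COC(=O)[CH:1]=[CH2:8]>>COC(=O)[C@@H:1]1[CH2:5][N:3](c2ccccc2)[O:6][CH2:8]1`

The step drawn here, read from left to right, is a 1,3-dipolar cycloaddition of a nitrone to an alkene.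

Reading the two sides against each other, two bonds form, C5-C1 and O6-C8. Each joins one end of the three-atom chain to one end of the double bond, and the drawing pairs C5 with C1 and O6 with C8. C5-N3 drops to a single bond, and C1-C8 drops to a single bond. The product therefore holds a ring of five atoms: C1, C5, N3, O6 and C8. The phenyl ring stays on N3 and the ester group stays on C1, both outside that ring, and neither N3 nor O6 carries a formal charge there. The transition state taken up here is exo, with the ester carbonyl group s-trans to the reacting double bond beside it, and the reacting atoms form a ring of five atoms.

The drawing leaves the path itself open, so on to the numbers. Here the level is B3LYP-D3(BJ)/def2-SVP in the gas phase, energies are told in electronic energy and a barrier is measured from the complex of the two partners, save where something else is named. By bond order is meant the Wiberg bond order in the IAO basis.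

Now the distances between C5 and C1 and between O6 and C8: at 4% of the stretch of the path in which the bonds change, the electronic energy at B3LYP-D3(BJ)/def2-SVP in the gas phase is 2.0 kcal/mol above the complex of the two partners, with C5-C1 at 2.74 Å (bond order 0.07), O6-C8 at 2.45 Å (0.11).

Where does the transition state lie? The transition state is reached at 46% of the stretch of the path in which the bonds change.

How high is it? The calculation gives a barrier that comes to 7.4 kcal/mol in electronic energy above the complex of the two partners at B3LYP-D3(BJ)/def2-SVP in the gas phase. Right beside that stands a barrier that comes to 10.2 kcal/mol in electronic energy above the complex of the two partners at ωB97M-V/def2-TZVP//B3LYP-D3(BJ)/def2-SVP in the gas phase.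

How far have the two forming bonds come at that saddle point? The two forming bonds have made 35% of their change in bond order at the transition state, on average: by that measure (under 40% early, over 60% late) it is early; where it lies on the way, in per cent of the stretch, is another measure.

And do C5-C1 and O6-C8 change together or one after the other? Along the path O6-C8 and C5-C1 change together. Along the path the bonds change in one stage.

Now C5-C1 and O6-C8 again: at 99% of the stretch of the path in which the bonds change, the electronic energy at B3LYP-D3(BJ)/def2-SVP in the gas phase is 21.8 kcal/mol below the complex of the two partners, with C5-C1 at 1.66 Å (bond order 0.90), O6-C8 at 1.53 Å (0.89).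

The path goes on beyond the point at 99% of that stretch: the energy there is still 5.2 kcal/mol above the minimum at the product end of the path. The step has a reaction energy that comes to -27.0 kcal/mol in electronic energy between the minima at the two ends of the path at B3LYP-D3(BJ)/def2-SVP in the gas phase.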